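A small ring, the forecaster thought on seeing the structures. I start there too, with what is drawn. The reactant is `CC(=O)N(N)C(C)C(=O)O`. With labels it reads `CC(=O)[N:4]([NH2:5])[CH:3](C)[C:8](=O)O`. N4 carries the acetyl group, the amino nitrogen N5 and the carbon C3. C3 carries a methyl group and the carboxyl carbon C8. H5 sits on N5.

What has to happen? C3-C8 breaks. N5-H5 breaks. C8-H5 forms. The carboxyl group leaves as `O=[CH:8]O`, with H5 now on its carbon. What stays is `[H]/[N:5]=[N+:4](\[CH-:3]C)C(C)=O`, drawn with a negative formal charge on C3 and a positive one on N4, and with N4 doubly bonded to N5. I count the ring of reacting atoms: H5, N5, N4, C3, C8. Five atoms.

Now the forecaster's reasoning. The forecaster judged a ring of five to be an uncomfortable frame for handing a hydrogen across. It reasoned that the electrons left behind on the carbon would find no good place to go. The forecaster thought the acetyl group could take up only some of that charge, but even that is mistaken: the charge is shared with N5 and cannot spread by conjugation into a group on N4. A charge-separated fragment of this kind should, in the forecaster's view, lie high above a neutral molecule when nothing surrounds it. From this the forecaster concluded that the climb would be very high. It reasoned further that a step going up so steeply should have a late transition state. The migrating hydrogen was therefore expected to stand closer to the carbon that receives it than to the nitrogen that gives it up. The forecaster guessed one length for each of these two contacts on that footing.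

I commit to that picture and turn to the geometry. At the start the calculation gives an N5-H5 distance of 1.02 Å at the reactant end of the path and a C3-C8 distance of 1.53 Å. At the saddle point the calculation gives C8-H5 at 1.31 Å and C3-C8 at 2.13 Å and N5-H5 at 1.44 Å at the transition state. For reference, the finished bond in formic acid shows a C8-H5 distance of 1.11 Å at the product end of the path.

How far has each bond gone? A word on the measure: the charges are IAO charges and the bond orders are of Wiberg's kind, in the IAO basis, at B3LYP-D3(BJ)/def2-SVP. The calculation gives a bond order of 0.54 for C8-H5 at the transition state and a bond order of 0.36 for C3-C8. Then the third bond: N5-H5 stands at 60% of its change in bond order. Across all of them, the three forming and breaking bonds have made 62% of their change in bond order on average. As for the balance among them, at the transition state, C8-H5, C3-C8 and N5-H5 are about equally far along. The calculation also gives a synchronicity of 0.99 at the transition state. On the course of the hydrogen, along the path C8-H5 and N5-H5 change together. And the path has a single stage.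

One bond is drawn single on both sides, C3-N4. For it the calculation gives a bond order of 1.25 for C3-N4 at the transition state.

Where does the charge sit? On the hydrogen the calculation gives 0.24 e on H5 at the reactant end of the path and 0.12 e on H5 at the transition state. On the carboxyl carbon it gives 0.51 e on C8 at the reactant end of the path and 0.35 e on C8 at the transition state.

Now the energies. The convention comes before them: what follows is electronic energy at ωB97M-V/def2-TZVP on geometries from B3LYP-D3(BJ)/def2-SVP in the gas phase wherever nothing else is named, with each barrier counted from the minimum at the reactant end of the path. How high is the climb? The calculation gives a barrier of 74.0 kcal/mol in electronic energy above the minimum at the reactant end of the path at ωB97M-V/def2-TZVP//B3LYP-D3(BJ)/def2-SVP in the gas phase. And the far side of the path? There the calculation gives a reaction energy of 48.5 kcal/mol in electronic energy between the minima at the two ends of the path at ωB97M-V/def2-TZVP//B3LYP-D3(BJ)/def2-SVP in the gas phase.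

I go through the items one at a time. On the barrier: the blind forecast of 63.0 kcal/mol for the barrier in electronic energy above the minimum at the reactant end of the path at ωB97M-V/def2-TZVP//B3LYP-D3(BJ)/def2-SVP in the gas phase came out 11.0 kcal/mol too low. On the position of the transition state: the blind forecast that the transition state would be late holds: the transition state is late. On the forming bond to hydrogen: the blind forecast of 1.30 Å for C8-H5 at the transition state came out 0.01 Å too short, which counts as a hit. On the breaking bond to hydrogen: the forecast of 1.40 Å for N5-H5 came out 0.04 Å too short, which counts as a hit.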